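How high is the barrier in `C1C[C@H]([N:8]([C@H]1c1nc2c(ncn2C(C)C)c(NCc2ccc(cc2)OC)n1)CCC[CH2:2][Br:1])Cc1ccccc1N>>c1cc(c(cc1)N)C[C@H]1[N+:8]2([C@@H](c3nc(NCc4ccc(OC)cc4)c4c(n3)n(C(C)C)cn4)CC1)CCC[CH2:2]2.[Br-:1]`, and how close can someone get to it from the structures alone?

On seeing these structures, the forecaster thought that two neutral groups would become a cation and an anion. Now let us read the drawing plainly. In the reactant, N8 belongs to a saturated ring and carries a chain of four carbons that ends in C2, and C2 bears Br1. In the product, N8 bears a formal positive charge and Br1 appears as bromide. Between the two pictures, N8-C2 forms and C2-Br1 breaks.

What happens here is a displacement of bromide by an amine of the same chain, which closes a ring.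

Let us go back to the forecaster's reasoning, one influence at a time. The forecaster reasoned that separating the two charges would be costly. It judged that the two substituted ring carbons flanking N8 would raise the barrier moderately. It expected the primary carbon C2 to add no such burden. The forecaster thought that nearby amine hydrogens might ease the departure of bromide and lower the barrier by some amount. It concluded that these influences would combine into a single estimate of the barrier.

For the geometry, the forecaster expected C2-Br1 to stretch strongly at the transition state because the growing charges would demand a clear departure of bromide. It expected the short tether to favour a close approach of N8 to C2, with N8-C2 substantially formed.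

That closes the reasoning from the drawing, and the calculation can now speak.

The origin of both geometries and energies is a neural network potential named OrbMol v2. Now for the energies: gas-phase electronic energy is meant, counted from the minimum on the reactant side, where nothing else is named. For the height of this step, the calculation finds a barrier of 19.2 kcal/mol. The blind forecast of 25.0 kcal/mol for the barrier came out 5.8 kcal/mol too high. The energy of the step itself comes to a reaction energy of -5.8 kcal/mol, from one end of the path to the other, with the products together as an ion pair. The barrier is that of one starting conformer.

Turn now to the geometry. GFN2-xTB provided the Wiberg bond orders. How far have the two changing bonds come at the transition state? The computed structure shows N8-C2 with a bond order of 0.26 at the transition state and C2-Br1 with a bond order of 0.60.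

Lengths are the next thing to ask about, beginning with the bond to bromine. The computed geometries show C2-Br1 of length 1.97 Å at the reactant end of the path and C2-Br1 at 2.45 Å in the transition state. The forecast of 2.52 Å for C2-Br1 ended up 0.07 Å too long.

The remaining question concerns the new ring. Here the calculation places N8-C2 at 1.53 Å at the path's end and N8-C2 at 2.15 Å at the saddle. The guess of 2.05 Å for N8-C2 turned out 0.10 Å too short. The potential mimics ωB97M-V/def2-TZVPD.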